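Bonds to make and break in `C[C:7]1(C)[CH:6]=[CH:5][C:9](c2cccc(Cl)c2)=[CH:1][S:2]1>>C[C:7](C)=[CH:6]/[CH:5]=[C:9](/c1cccc(Cl)c1)[CH:1]=[S:2]`: S2-C7 breaks, and no two atoms that were apart get joined. As drawn, from left to right, this step is a six-electron ring opening of a 2H-thiopyran, in which the bond from sulfur to the saturated ring carbon breaks, to an open-chain thiocarbonyl compound with a cis middle double bond.

Left side first. The reactant is a six-membered ring of one sulfur and five carbons. Going round from sulfur: S2 is singly bonded to C1, C1 is double-bonded to C9, C9 is singly bonded to C5, C5 is double-bonded to C6, C6 is singly bonded to C7, and C7 is singly bonded to S2. C7 carries two methyl groups. C1, C5 and C6 carry one hydrogen each. C9 carries the aryl group, a benzene ring with a chlorine meta to the point of attachment. S2 has no substituent, just its two ring bonds.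

Now the right side. The product is an open chain of those six atoms in the order S2, C1, C9, C5, C6, C7, with sulfur at one terminus and the dimethyl-bearing carbon at the other. S2-C1 rises to a double bond, which makes that terminus a thiocarbonyl group with its carbon bearing a hydrogen. C9-C1 drops to a single bond. C5-C9 rises to a double bond, and the aryl group stands on this double bond, at C9. C6-C5 drops to a single bond. C7-C6 rises to a double bond, which puts a carbon-carbon double bond at the far terminus. Sulfur has a single partner on this side, C1.

The comparison is of electronic energies in the gas phase; one set of geometries, optimised at B3LYP-D3(BJ)/def2-SVP, serves both levels; reaction energies are differences between the reactant and the product, each at its lowest located minimum. This step's reaction energy is 17.9 kcal/mol at M06-2X/def2-TZVP and 19.5 kcal/mol at ωB97M-V/def2-TZVP; the shift is +1.6 kcal/mol. Within the class, over 290 counted steps, the median shift is +1.4 kcal/mol, with eight of ten between +0.8 kcal/mol and +1.7 kcal/mol; this step is among those counted and lies inside that span. With a further step of this class in hand, add 1.4 kcal/mol to the value at M06-2X/def2-TZVP, and the result estimates its reaction energy at ωB97M-V/def2-TZVP, with a margin of 0.6 kcal/mol (how far the span above reaches from its median); that margin is on the change of level alone. Worked on this step, 17.9 kcal/mol plus 1.4 kcal/mol makes 19.3 kcal/mol, where ωB97M-V/def2-TZVP gives 19.5 kcal/mol, 0.2 kcal/mol away, inside the margin.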